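`CC(=O)c1ccc([C:7](=O)[O:1]/[CH:6]=[CH:8]\[C:4](C)=[O:2])cc1>>CC(=O)c1ccc([C:7](=O)[O:2]/[C:4](C)=[CH:8]\[CH:6]=[O:1])cc1`

`C[C:4](=[O:2])/[CH:8]=[CH:6]\[O:1][C:7](=O)c1ccccc1F>>C/[C:4]([O:2][C:7](=O)c1ccccc1F)=[CH:8]/[CH:6]=[O:1]`

As drawn, from left to right, either reaction is a 1,5-shift of an acyl group between the two oxygens of an enol ester of a 1,3-dicarbonyl compound.

The single change between the two structures is the group on C7. In the 4-acetylphenyl member that group is a benzene ring with an acetyl group on the ring carbon across from the one bonded to C7. In the 2-fluorophenyl member it is a benzene ring with a fluorine on a ring carbon next to the one bonded to C7. Everything else in the two reactants is drawn alike. C7 is the carbonyl carbon of the ester, and its single bond to O1 ties the acyl group to the enol carbon C6. C6 bears one hydrogen and is double-bonded to C8. C8 is joined to C4, a ketone carbon that carries a methyl group and the carbonyl oxygen O2. In both reactions O2-C7 forms and O1-C7 breaks, so the acyl group passes from one oxygen to the other. Along the chain, O2-C4 drops to a single bond, C4-C8 rises to a double bond, C8-C6 drops to a single bond and C6-O1 rises to a double bond. The changed group stands directly on a reacting atom. Each product is again an enol ester: the acyl group is on O2, and C4 carries the methyl group and is double-bonded to C8. C8 is joined to C6, now an aldehyde carbon with O1 as its carbonyl oxygen.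

For either member a barrier is the height above the reactant at its lowest located minimum; no structure is optimised anew in the solvent model: the geometries are the gas-phase ones; all barriers here are electronic energies from one level, B3LYP-D3(BJ)/def2-SVP; no lower barrier is named where the two lie within 1.0 kcal/mol. In the gas phase, the 4-acetylphenyl member has a barrier of 18.9 kcal/mol and the 2-fluorophenyl member one of 16.6 kcal/mol, a gap of 2.3 kcal/mol with the 2-fluorophenyl member as the lower. For the 4-acetylphenyl member the barrier in a conductor-like polarizable continuum model of acetonitrile is 18.4 kcal/mol, for the 2-fluorophenyl member it is 16.4 kcal/mol: the 2-fluorophenyl member has the lower barrier, by 2.0 kcal/mol. Between the gas phase and the conductor-like model of acetonitrile the two barriers move by -0.5 kcal/mol (the 4-acetylphenyl member) and -0.2 kcal/mol (the 2-fluorophenyl member); the 2-fluorophenyl member's barrier less the 4-acetylphenyl member's makes a gap of -2.3 kcal/mol before the change and of -2.0 kcal/mol after, a move of 0.3 kcal/mol. Among 311 counted pairs that 235 reactions of the class form, barriers move by 0.5 kcal/mol in the median, gaps by 0.3 kcal/mol, each taken without its sign; in eight of ten pairs the gap moves by 0.8 kcal/mol at most; where the gap is called in the gas phase, in 175 pairs, the order holds in the conductor-like model of acetonitrile in 149, turns in none and is too close to call in 26; this pair is among those counted. If a further pair of this class is in question, the gap in the gas phase carries over to the conductor-like model of acetonitrile as it is, within 0.8 kcal/mol in eight cases of ten; the barriers themselves move somewhat further: 0.5 kcal/mol in the median against 0.3 kcal/mol, less than twice as far; these numbers are on the change of medium alone, not on how true the continuum model is. Worked on this pair: a move of 0.3 kcal/mol, within the allowance of 0.8 kcal/mol; and the order stands: the lower barrier is the 2-fluorophenyl member's in the gas phase and in the conductor-like model of acetonitrile.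

How often such an estimate holds was counted on some computed cases of the class; for further cases it may hold less often.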